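Which bonds have to be made and broken in this step, and what stands at the reacting atoms: `Cl[C:6]#[N+:4][O-:7].C[C@H](Br)[CH:5]=[O:1]>>C[C@H](Br)[C@H:5]1[O:7][N:4]=[C:6](Cl)[O:1]1`?

The step drawn here, read from left to right, is a 1,3-dipolar cycloaddition of a nitrile oxide to a carbonyl group.

Two bonds have to be made: C6-O1 joins the nitrile oxide carbon to the carbonyl oxygen, and O7-C5 joins the nitrile oxide oxygen to the carbonyl carbon. No atom leaves either molecule, and the drawing breaks no bond outright. C6-N4 is drawn triple on the left and double on the right, and O1-C5 drops to a single bond. On the left stand two molecules. `[O-:7][N+:4]#[C:6]Cl` is a nitrile oxide with chlorine on C6, a positive formal charge on N4 and a negative one on O7. `C[C@H](Br)[CH:5]=[O:1]` is an aldehyde, with C5 as its carbonyl carbon and bromine on the carbon next to it. On the right stands one molecule, `C[C@H](Br)[C@H:5]1[O:7][N:4]=[C:6](Cl)[O:1]1`, a five-membered ring of C5, O7, N4, C6 and O1 that carries no formal charges. C5 is drawn there as a new stereocentre, with its configuration given.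

Energies, geometries and harmonic frequencies alike come from B3LYP-D3(BJ)/def2-SVP, gas phase; the class is one in which two molecules become one; for both reaction energies the reactant side's energy is taken off the product side's: a difference between the separate, relaxed molecules of the two sides; each species counts as an ideal gas at 1 atm, 298.15 K; what is called the entropy term is minus the temperature times the change of entropy: plus where entropy is lost, minus where it is gained. A correction of +18.4 kcal/mol leads from this step's reaction energy of -40.5 kcal/mol in electronic energy to -22.1 kcal/mol in free energy. The entropy term alone comes to +16.2 kcal/mol: the product is one molecule where two moved and turned freely, and that motion is now vibration; zero-point energy and thermal enthalpy make up the other +2.2 kcal/mol of the correction. Class aside, over 30,148 computed steps in which two molecules become one, none larger than 28 non-hydrogen atoms, the middle one of the corrections is +18.1 kcal/mol; four in five stay between +16.0 kcal/mol and +19.8 kcal/mol; a step of an unknown class can go by the rule by the count of molecules: add 18.1 kcal/mol to its electronic reaction energy, with a margin of 2.1 kcal/mol. The margin is too narrow for some kinds of joining, though, whose correction is only about 15 kcal/mol. Among 75 counted steps of this class the median correction is +17.4 kcal/mol; +16.2 kcal/mol to +18.4 kcal/mol holds four in five; this step's own correction lies at the upper end of that range. The reaction energy in free energy of a further step of this class is estimated as its electronic reaction energy plus 17.4 kcal/mol, the margin being 1.2 kcal/mol (how far that range reaches from its median: at least four in five of the counted steps stay within that margin); both margins are on the correction between the two kinds of energy, neither on the level's own error. Worked on this step, the rule by the count of molecules gives -22.4 kcal/mol; the calculation has -22.1 kcal/mol; the two lie 0.3 kcal/mol apart, inside the count's margin of 2.1 kcal/mol. With the class known, -40.5 kcal/mol plus 17.4 kcal/mol comes to -23.1 kcal/mol, which leaves 1.0 kcal/mol to the computed -22.1 kcal/mol, inside the class's margin of 1.2 kcal/mol; on this step the rule by the count of molecules is the closer of the two. With the geometries unchanged, a better level, ωB97M-V/def2-TZVP, gives this step an electronic reaction energy of -49.2 kcal/mol.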